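Start with what you can read off the drawing: `N#Cc1ccc([C@H:9]2[CH:8]=[CH:7][CH2:10][CH:1]=[CH:11]2)cc1>>N#Cc1ccc(-[c:9]2[cH:8][cH:7][cH:10][cH:1][cH:11]2)cc1.[H][H]`. The step drawn here, read from left to right, is a loss of dihydrogen from a cyclohexa-1,4-diene to an arene.

Which groups sit on the reacting atoms? Take C9 in the diene `N#Cc1ccc([CH:9]2[CH:8]=[CH:7][CH2:10][CH:1]=[CH:11]2)cc1`. It is a saturated ring carbon, and it bears H9 and a benzene ring with a cyano group para to the link. Next to C9 stand C8 and C11, each a ring carbon with one hydrogen and a double bond: C8 to C7, C11 to C1. Now go round the ring. C7 and C1 are both bonded to C10, the other saturated ring carbon, and C10 bears H10, one further hydrogen and no substituent. So the ring has six carbons, with C9 and C10 opposite each other and one double bond on each side between them.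

What does the arrow ask of these atoms? Two bonds break, H9-C9 and C10-H10, and one forms, H9-H10. The two hydrogens that leave come from opposite ends of the ring, one from each saturated carbon. And the ring bonds? Four single bonds at C9 and C10 gain double-bond character: C9-C8, C9-C11, C7-C10 and C10-C1. The two double bonds as drawn, C8-C7 and C1-C11, drop in bond order. The cyano group and the benzene ring that carries it have no bond on that list.

What is new in the product `N#Cc1ccc(-[c:9]2[cH:8][cH:7][cH:10][cH:1][cH:11]2)cc1`? A second benzene ring, in which C9 bears the cyano-substituted ring and no hydrogen, and C10 bears one hydrogen. Beside it stands the new molecule `[H][H]`, whose single bond is H9-H10.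

B3LYP-D3(BJ)/def2-SVP for energies, geometries and harmonic frequencies alike, an ideal gas at 298.15 K and 1 atm; in this class one molecule passes through the saddle point, and barriers count from the reactant at its lowest located minimum. The Gibbs free energy of activation is the electronic barrier plus the changes in zero-point energy and thermal enthalpy, plus the entropy term, which is minus the temperature times the change in entropy. The barrier goes from 45.4 kcal/mol in electronic energy to 41.4 kcal/mol in free energy: by -4.0 kcal/mol. 74 reactions of the class are counted: their median correction is -4.0 kcal/mol, and four of five run from -4.3 kcal/mol to -3.5 kcal/mol; here it lies inside that range. For a further reaction of the class: its electronic barrier less 4.0 kcal/mol, margin 0.5 kcal/mol: enough in at least four of five counted reactions. Here: 45.4 kcal/mol less 4.0 kcal/mol leaves 41.4 kcal/mol, against 41.4 kcal/mol computed: 0.0 kcal/mol apart, inside the margin.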